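A: Start with the drawing: `CC/[C:4](=[CH:9]\COC[CH:8]=[CH2:6])[CH:1]=[CH2:5]>>CC[C:4]1=[CH:1][CH2:5][CH2:6][C@@H:8]2COC[C@@H:9]21`. C4 carries an ethyl group and stands next to C1. C9 carries one methylene of the ether tether, and the oxygen of that tether leads through a second methylene to C8. C5 and C6 are the two methylene ends.

B: Which bonds must change to reach the product?

A: Two bonds form, C9-C8 and C5-C6. C4-C1 rises to a double bond, while C9-C4, C1-C5 and C8-C6 each drop to a single bond. As drawn, the product has a six-membered carbon ring fused to a five-membered ring that holds the oxygen.

B: So what is this step?

A: The step drawn here, read from left to right, is an intramolecular Diels-Alder reaction.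

B: Where were the structures found?

A: The saddle point and the minima on both sides were optimised at B3LYP-D3(BJ)/def2-SVP, and at the saddle point the ring fusion is cis. Every other level is a single point on those geometries.

B: How high is the barrier, and how far does the number differ from level to level?

A: Here the level is B3LYP-D3(BJ)/def2-SVP in the gas phase, energies are told in electronic energy and a barrier is measured from the reactant at its lowest located minimum, save where something else is named. The calculation finds a barrier of 21.3 kcal/mol in electronic energy above the reactant at its lowest located minimum at B3LYP-D3(BJ)/def2-SVP in the gas phase.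

B: And the single points?

A: The first one gives a barrier of 26.2 kcal/mol in electronic energy above the reactant at its lowest located minimum at B3LYP/6-31G(d)//B3LYP-D3(BJ)/def2-SVP in the gas phase. The second comes to a barrier of 26.4 kcal/mol in electronic energy above the reactant at its lowest located minimum at B3LYP/def2-SVP//B3LYP-D3(BJ)/def2-SVP in the gas phase.

B: What do the remaining three show?

A: The third shows a barrier of 24.9 kcal/mol in electronic energy above the reactant at its lowest located minimum at M06-2X/6-311+G(d,p)//B3LYP-D3(BJ)/def2-SVP in the gas phase. The fourth has a barrier of 25.8 kcal/mol in electronic energy above the reactant at its lowest located minimum at M06-2X/def2-TZVP//B3LYP-D3(BJ)/def2-SVP in the gas phase. The fifth has a barrier of 19.3 kcal/mol in electronic energy above the reactant at its lowest located minimum at PBE0-D3(BJ)/def2-SVP//B3LYP-D3(BJ)/def2-SVP in the gas phase.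

B: Now the reaction energies.

A: For the reactant going to the product, the calculation has a -39.1 kcal/mol reaction energy in electronic energy between the reactant and the product, each at its lowest located minimum at B3LYP-D3(BJ)/def2-SVP in the gas phase. The first single point has a -36.6 kcal/mol reaction energy in electronic energy between the reactant and the product, each at its lowest located minimum at B3LYP/6-31G(d)//B3LYP-D3(BJ)/def2-SVP in the gas phase. The second has a -36.5 kcal/mol reaction energy in electronic energy between the reactant and the product, each at its lowest located minimum at B3LYP/def2-SVP//B3LYP-D3(BJ)/def2-SVP in the gas phase. The third shows a -40.4 kcal/mol reaction energy in electronic energy between the reactant and the product, each at its lowest located minimum at M06-2X/6-311+G(d,p)//B3LYP-D3(BJ)/def2-SVP in the gas phase. The fourth shows a -39.3 kcal/mol reaction energy in electronic energy between the reactant and the product, each at its lowest located minimum at M06-2X/def2-TZVP//B3LYP-D3(BJ)/def2-SVP in the gas phase. The fifth shows a -49.9 kcal/mol reaction energy in electronic energy between the reactant and the product, each at its lowest located minimum at PBE0-D3(BJ)/def2-SVP//B3LYP-D3(BJ)/def2-SVP in the gas phase.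

B: What is each shift of the barrier against the level of the geometry, taken in the same sequence?

A: For the first single point, in electronic energy in the gas phase, the change from B3LYP-D3(BJ)/def2-SVP to B3LYP/6-31G(d)//B3LYP-D3(BJ)/def2-SVP raises the barrier, counted from the reactant at its lowest located minimum, by 4.9 kcal/mol. For the second, in electronic energy in the gas phase, the change from B3LYP-D3(BJ)/def2-SVP to B3LYP/def2-SVP//B3LYP-D3(BJ)/def2-SVP raises the barrier, counted from the reactant at its lowest located minimum, by 5.1 kcal/mol. For the third, in electronic energy in the gas phase, the change from B3LYP-D3(BJ)/def2-SVP to M06-2X/6-311+G(d,p)//B3LYP-D3(BJ)/def2-SVP raises the barrier, counted from the reactant at its lowest located minimum, by 3.6 kcal/mol. For the fourth, in electronic energy in the gas phase, the change from B3LYP-D3(BJ)/def2-SVP to M06-2X/def2-TZVP//B3LYP-D3(BJ)/def2-SVP raises the barrier, counted from the reactant at its lowest located minimum, by 4.5 kcal/mol. For the fifth, in electronic energy in the gas phase, the change from B3LYP-D3(BJ)/def2-SVP to PBE0-D3(BJ)/def2-SVP//B3LYP-D3(BJ)/def2-SVP lowers the barrier, counted from the reactant at its lowest located minimum, by 2.0 kcal/mol.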